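Exam question: follow the reaction `C/[N:5]=[N+:6](\C)[N-:1]C(=O)C(F)F.Cl[C:9]#[CH:7]>>C[N:5]1[N:6](C)[N:1](C(=O)C(F)F)[C:9](Cl)=[CH:7]1` along its path from the reactant end to the product end, and state where its transition state lies and how high its barrier stands.

Answer. At the reactant end of the path stand two molecules. One is `C/[N:5]=[N+:6](\C)[N-:1]C(=O)C(F)F`, a chain of three nitrogens. N5 carries a methyl group and a double bond to N6. N6 carries a methyl group as well, and the formal positive charge. N1 carries the formal negative charge and the difluoroacetyl group, whose carbonyl carbon is bonded directly to N1. The other molecule is the alkyne `[CH:7]#[C:9]Cl`, with a triple bond between C7 and C9: C7 bears the hydrogen and C9 bears the chlorine.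

The step drawn here, read from left to right, is a 1,3-dipolar cycloaddition of an azimine to an alkyne.

The two ends of the nitrogen chain, N5 and N1, are the atoms that bond to the alkyne: N5 bonds to C7 and N1 bonds to C9, so two bonds form. The product `C[N:5]1[CH:7]=[C:9](Cl)[N:1](C(=O)C(F)F)[N:6]1C` holds a five-membered ring of three nitrogens and two carbons. Going round that ring one meets N5, N6, N1, C9 and C7, and C7 is bonded back to N5. In the drawing of the product, N5-N6 drops to a single bond and C7-C9 stands as a double bond. The chlorine stays on C9, the hydrogen on C7, the difluoroacetyl group on N1, and the methyl groups on N5 and N6.

The rest of the answer needs energies and bond orders. Unless something else is named, an energy here is an electronic energy at B3LYP-D3(BJ)/def2-SVP in the gas phase, and a barrier is counted from the complex of the two partners. By bond order is meant the Wiberg bond order in the IAO basis. The path has a single stage.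

The pairs of atoms to read along the path are N5 with C7 and N1 with C9. 3% into the stretch of the path in which the bonds change, the electronic energy at B3LYP-D3(BJ)/def2-SVP in the gas phase stands at 6.1 kcal/mol above the complex of the two partners; N5-C7 is 2.47 Å long (bond order 0.08), N1-C9 is 2.63 Å long (0.06).

Where does the transition state lie? The transition state lies at 36% of the stretch of the path in which the bonds change.

How far have the forming bonds changed at that transition state? The two forming bonds have made 28% of their change in bond order at the transition state, on average: by that measure (under 40% early, over 60% late) it is early; where it lies on the way, in per cent of the stretch, is another measure.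

How high does it stand? In the calculation the climb to it comes out as a barrier of 12.4 kcal/mol in electronic energy above the complex of the two partners at B3LYP-D3(BJ)/def2-SVP in the gas phase, and beside it stands a barrier of 16.3 kcal/mol in electronic energy above the complex of the two partners at ωB97M-V/def2-TZVP//B3LYP-D3(BJ)/def2-SVP in the gas phase.

Then the bonds to read are again N5-C7 and N1-C9. 73% into the stretch of the path in which the bonds change, the electronic energy at B3LYP-D3(BJ)/def2-SVP in the gas phase stands at 9.3 kcal/mol below the complex of the two partners; N5-C7 is 1.69 Å long (bond order 0.86), N1-C9 is 1.85 Å long (0.67). The point at 73% of that stretch is not the path's end: its energy stands 46.2 kcal/mol above the minimum at the product end of the path. The calculation gives a reaction energy in electronic energy between the minima at the two ends of the path at B3LYP-D3(BJ)/def2-SVP in the gas phase that comes to -55.5 kcal/mol.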